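`CO[CH2:6][CH2:9][O:7][C:3](SC)=[S:1]`

Two bonds have to break, H6-C6 and C9-O7, and one new bond, H6-S1, forms. The reactant `CO[CH2:6][CH2:9][O:7][C:3](SC)=[S:1]` carries the thiocarbonyl sulfur S1 on C3, and C3 is joined through O7 to the methylene carbon C9, whose neighbour C6 bears both the methoxy group and H6. When H6 passes to S1 and O7 leaves C9, the molecule falls into two products: C6-C9 rises to a double bond in `CO[CH:6]=[CH2:9]`, while in `CS[C:3](=[O:7])[SH:1]` O7-C3 rises to a double bond and C3-S1 drops to a single bond. At the saddle point the reacting atoms S1, C3, O7, C9, C6 and H6 form a ring of six atoms. The saddle point and the minima on both sides were optimised at B3LYP-D3(BJ)/def2-SVP; every other level enters as a single point on those structures. How high is the barrier, and how much does the number move when the level changes? A convention comes before the energies: unless something else is named, an energy here is an electronic energy at B3LYP-D3(BJ)/def2-SVP in the gas phase, and a barrier is counted from the reactant at its lowest located minimum. For the climb to the six-membered saddle point the calculation gives a barrier of 39.4 kcal/mol in electronic energy above the reactant at its lowest located minimum at B3LYP-D3(BJ)/def2-SVP in the gas phase. With the other levels taken in turn, the calculation gives a barrier of 48.7 kcal/mol in electronic energy above the reactant at its lowest located minimum at M06-2X/def2-SVP//B3LYP-D3(BJ)/def2-SVP in the gas phase. Next comes a barrier of 42.1 kcal/mol in electronic energy above the reactant at its lowest located minimum at PBE0-D3(BJ)/def2-SVP//B3LYP-D3(BJ)/def2-SVP in the gas phase. The calculation then gives a barrier of 40.9 kcal/mol in electronic energy above the reactant at its lowest located minimum at PBE0-D3(BJ)/def2-TZVP//B3LYP-D3(BJ)/def2-SVP in the gas phase. There follows a barrier of 47.1 kcal/mol in electronic energy above the reactant at its lowest located minimum at ωB97M-V/def2-SVP//B3LYP-D3(BJ)/def2-SVP in the gas phase. The series of barriers closes with a barrier of 44.2 kcal/mol in electronic energy above the reactant at its lowest located minimum at ωB97X-D/def2-TZVP//B3LYP-D3(BJ)/def2-SVP in the gas phase.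

What separates the two products from the reactant in energy? At the level of the geometries the calculation gives an 8.3 kcal/mol reaction energy in electronic energy between the separate, relaxed molecules of the two sides at B3LYP-D3(BJ)/def2-SVP in the gas phase. The single points give a 10.9 kcal/mol reaction energy in electronic energy between the separate, relaxed molecules of the two sides at M06-2X/def2-SVP//B3LYP-D3(BJ)/def2-SVP in the gas phase, then an 11.9 kcal/mol reaction energy in electronic energy between the separate, relaxed molecules of the two sides at PBE0-D3(BJ)/def2-SVP//B3LYP-D3(BJ)/def2-SVP in the gas phase. They continue with an 8.0 kcal/mol reaction energy in electronic energy between the separate, relaxed molecules of the two sides at PBE0-D3(BJ)/def2-TZVP//B3LYP-D3(BJ)/def2-SVP in the gas phase. The remaining two values are an 11.2 kcal/mol reaction energy in electronic energy between the separate, relaxed molecules of the two sides at ωB97M-V/def2-SVP//B3LYP-D3(BJ)/def2-SVP in the gas phase and a 5.0 kcal/mol reaction energy in electronic energy between the separate, relaxed molecules of the two sides at ωB97X-D/def2-TZVP//B3LYP-D3(BJ)/def2-SVP in the gas phase.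

The shifts of the barrier come in the same order of levels. According to the calculation, set against B3LYP-D3(BJ)/def2-SVP, M06-2X/def2-SVP//B3LYP-D3(BJ)/def2-SVP raises the barrier, counted from the reactant at its lowest located minimum, by 9.2 kcal/mol, both in electronic energy in the gas phase. Set against B3LYP-D3(BJ)/def2-SVP, PBE0-D3(BJ)/def2-SVP//B3LYP-D3(BJ)/def2-SVP raises the barrier, counted from the reactant at its lowest located minimum, by 2.6 kcal/mol, both in electronic energy in the gas phase. Set against B3LYP-D3(BJ)/def2-SVP, PBE0-D3(BJ)/def2-TZVP//B3LYP-D3(BJ)/def2-SVP raises the barrier, counted from the reactant at its lowest located minimum, by 1.5 kcal/mol, both in electronic energy in the gas phase. Set against B3LYP-D3(BJ)/def2-SVP, ωB97M-V/def2-SVP//B3LYP-D3(BJ)/def2-SVP raises the barrier, counted from the reactant at its lowest located minimum, by 7.7 kcal/mol, both in electronic energy in the gas phase. Set against B3LYP-D3(BJ)/def2-SVP, ωB97X-D/def2-TZVP//B3LYP-D3(BJ)/def2-SVP raises the barrier, counted from the reactant at its lowest located minimum, by 4.8 kcal/mol, both in electronic energy in the gas phase.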